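The bonds that have to be broken in `COC(=O)O[C:5]1=[CH:3][CH:4]=[C:2](C)[CH2:10][S:6](=O)(=O)[CH2:1]1>>COC(=O)O[C:5](/[CH:3]=[CH:4]\[C:2](C)=[CH2:10])=[CH2:1].O=[S:6]=O` are C10-S6 and C1-S6, and no bond between a new pair of atoms has to be made. As drawn, from left to right, this step is a cheletropic loss of sulfur dioxide from a 2,7-dihydrothiepine 1,1-dioxide to a hexa-1,3,5-triene whose middle double bond is cis along the chain. The reactant `COC(=O)O[C:5]1=[CH:3][CH:4]=[C:2](C)[CH2:10][S:6](=O)(=O)[CH2:1]1` is a seven-membered ring in which S6 carries two doubly bonded oxygens and stands between the methylene carbons C1 and C10. C1 is attached to C5, and C10 is attached to C2. The remaining ring atoms form a conjugated diene: C5 is double-bonded to C3, C3 is single-bonded to C4, and C4 is double-bonded to C2. C3 and C4 each bear one hydrogen. C5 also carries the oxygen of a methyl carbonate group, and C2 also carries a methyl group. S6 and its two oxygens become the separate molecule sulfur dioxide, `O=S=O`. The six ring carbons form the open chain `[CH2:10]=[C:2](C)/[CH:4]=[CH:3]\[C:5](=[CH2:1])OC(=O)OC`, in which the double bonds are new ones. C5-C1, C4-C3 and C10-C2 each rise to a double bond, while C3-C5 and C2-C4 each drop to a single bond. C1 and C10 are now the two methylene ends of the chain, each with its two hydrogens and with no bond to sulfur. C5 and C2 each bear their substituent on a carbon that is double-bonded to one of these ends. Measured from the reactant at its lowest located minimum, the two barriers share one level, B3LYP-D3(BJ)/def2-SVP, which also gave geometries and harmonic frequencies; the gas counts as ideal, 1 atm, 298.15 K; in this class one molecule passes through the saddle point. From electronic to Gibbs free energy a barrier adds three changes: zero-point energy, thermal enthalpy, and entropy times minus the temperature. This step's barrier: 22.5 kcal/mol in electronic energy, 18.8 kcal/mol in free energy; the correction is -3.7 kcal/mol. One molecule keeps its translation and nearly all its rotation: the entropy term alone comes to -1.6 kcal/mol. In the 109 steps counted for this class the median correction is -4.0 kcal/mol, four in five from -4.7 kcal/mol to -3.1 kcal/mol; this step's correction lies inside that range. An estimate for a further step of the class: its electronic barrier with 4.0 kcal/mol taken off, give or take 0.9 kcal/mol; at least four counted steps in five bear that out. For this step the median correction gives 18.5 kcal/mol, the computed barrier 18.8 kcal/mol: a gap of 0.3 kcal/mol, inside the margin. This step's electronic barrier is better taken from ωB97M-V/def2-TZVP, which on the same geometries gives 39.0 kcal/mol.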